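The reactant `C=[C:3]1N=[CH:5][O:7][C:2]1=O` is a five-membered ring. C3 carries a methylene group outside the ring and sits between the ring nitrogen and the carbonyl carbon C2. C2 is bonded to the ring oxygen O7, and O7 is bonded to C5, the carbon that is double-bonded to the nitrogen and bears one hydrogen. The products are `O=[C:2]=[O:7]` and the three-membered ring `C=[C:3]1N=[CH:5]1`. Two ring bonds have to go: C2-C3 breaks and C5-O7 breaks. One new bond, C3-C5, forms, and it closes the small ring. The four reacting atoms C2, C3, C5 and O7 make up a ring of four at the saddle point.

The forecaster reasoned that the reactant ring is a comfortable place to be and that the small-ring product would be a poor sink. It reasoned that the methylene group would give C3 small means to cope with the departure of C2, with modest help expected from the nitrogen. A high barrier was therefore expected. The forecaster pictured the departing fragment as close to linear at the transition state, so C2-C3 should be well stretched there. It thought that C3 and C5 would need only a small approach from their separation in the ring, so that the new bond would have changed little while C2-C3 would have given up much of its bonding.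

The saddle point and the energies are the RGD1 data set's: electronic energies at B3LYP-D3/TZVP in the gas phase, each side as the set optimised it, each molecule on its own. The set assigned the saddle point to this reaction with a trained classifier and reports no path followed from it at a DFT level. Bond orders (Wiberg, IAO basis) and IAO charges are ours, at B3LYP-D3(BJ)/def2-SVP on the set's geometries.

How long are the three bonds at the saddle point? The calculation gives C3-C5 at 1.65 Å and C2-C3 at 1.56 Å and C5-O7 at 2.24 Å at the transition state. On the new bond: the forecast of 2.10 Å for C3-C5 was 0.45 Å too long. On the bond to the carbonyl carbon: the forecast of 2.15 Å for C2-C3 was 0.59 Å too long.

How far has each bond come? In terms of bond order, C3-C5 has made 55% of its change in bond order, and C2-C3 has made 16% of its change in bond order. On these two bonds: the blind forecast that C2-C3 would be further along than C3-C5 at the transition state does not hold: at the transition state, C2-C3 is less advanced than C3-C5. For the bond to oxygen, C5-O7 has made 84% of its change in bond order at the transition state. Of the two breaking bonds, at the transition state, C2-C3 is less advanced than C5-O7. The calculation also finds C2-O7 with a bond order of 1.43 at the transition state. Where does the saddle point stand overall? Here on average the three forming and breaking bonds stand at 52% of their change in bond order, and this is a central transition state.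

How high is the climb? The calculation gives a barrier of 86.1 kcal/mol above the reactant. On this height: the blind forecast of 45.0 kcal/mol for the barrier was 41.1 kcal/mol too low. Comparing the two sides, the calculation gives a reaction energy of 37.2 kcal/mol. For the way back it gives a 48.9 kcal/mol reverse barrier above the separate products.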